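The bonds to be made and broken run between the labelled atoms of this reaction: `COc1ccc([C:7]2=[CH:8][CH2:3][C:6](=O)[O:4][C@@H:9]2C)cc1>>COc1ccc(/[C:7]([CH:8]=[CH2:3])=[CH:9]/C)cc1.O=[C:6]=[O:4]`. The step drawn here, read from left to right, is a retro-hetero-Diels-Alder loss of carbon dioxide from a 3,6-dihydro-2-pyranone to a diene.

Two bonds break: C3-C6 and C9-O4. No bond forms between atoms that stand apart in the reactant; the rest of the change lies in bond order. C3-C8 rises to a double bond, C7-C9 rises to a double bond, and O4-C6 rises to a double bond, while C8-C7 drops to a single bond. The reactant holds a six-membered ring of C7, C8, C3, C6, O4 and C9, closed by the ester linkage that runs from C6 through O4 to C9. C6 is the carbonyl carbon; besides O4 it bears the exocyclic oxygen and C3. C3 is a ring methylene standing between C6 and C8. C8 bears one hydrogen and is joined by the ring double bond to C7. C7 carries the para-methoxyphenyl group and is bonded to C9. C9 bears one hydrogen and a methyl group, and it is the one stereocentre as drawn. The aryl ring and its methoxy group keep their bonds on both sides of the arrow. Two molecules leave the step: carbon dioxide, made of C6 with its two oxygens, and an open-chain diene with a terminal methylene at C3, the aryl group on C7, and C9 now a doubly bonded carbon with one hydrogen and the methyl group.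

Counted from the reactant at its lowest located minimum: electronic energies, gas phase, geometries from B3LYP-D3(BJ)/def2-SVP throughout. From B3LYP-D3(BJ)/def2-SVP to B3LYP-D3(BJ)/def2-TZVP this step's barrier goes from 45.2 kcal/mol to 42.2 kcal/mol: by -3.0 kcal/mol. Over 476 steps of the class, computed alike, that change has a median of -2.9 kcal/mol; its middle eight tenths run from -3.5 kcal/mol to -2.3 kcal/mol: this step lies inside that span. The barrier at B3LYP-D3(BJ)/def2-SVP with the class's median added came within 0.6 kcal/mol of the barrier at B3LYP-D3(BJ)/def2-TZVP in eight of ten or more of these steps: allow for as much on a next step of the class. This step's own sum, 42.3 kcal/mol, misses its barrier at B3LYP-D3(BJ)/def2-TZVP by 0.1 kcal/mol: within the allowance. With the geometries unchanged, a better level, ωB97M-V/def2-TZVP, gives this step a barrier of 51.0 kcal/mol.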